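`C[C:2]([N+](=O)[O-])=[CH2:9].Fc1c(F)c(F)c([C:10](=[O:1])[O:7][OH:6])c(F)c1F`

Take the alkene in this reaction and look at which groups sit on its two carbons. C2 carries a methyl group and a nitro group, and C9 is a bare methylene end. Across from it stands a peroxy acid. Its carbon C10 is bonded to a pentafluorophenyl ring, to the carbonyl oxygen O1 and to O7, and O7 is bonded in turn to O6, which carries H6. Here is the whole reaction as drawn: `C[C:2]([N+](=O)[O-])=[CH2:9].Fc1c(F)c(F)c([C:10](=[O:1])[O:7][OH:6])c(F)c1F>>C[C@:2]1([N+](=O)[O-])[CH2:9][O:6]1.Fc1c(F)c(F)c([C:10]([OH:1])=[O:7])c(F)c1F`.

What can you read off the two sides? In the peroxy acid, O6 has two neighbours, O7 and H6. In the product from the alkene, O6 is bonded to C2 and C9, and these three atoms make up the ring of an epoxide. The methyl and nitro groups stay on C2. So O6 is the atom that changes partners, and C9-O6 and C2-O6 are the two new bonds to carbon. What becomes of the alkene's double bond? C9-C2 drops to a single bond.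

Now turn to the other partner. Where does H6 go? In the carboxylic acid it is bonded to O1, the atom that was the carbonyl oxygen. And O7? It had two single bonds, and now it is the carbonyl oxygen of the acid. You can trace this around the acid part: O6-O7 breaks, O7-C10 rises to a double bond, and C10-O1 drops to a single bond. All of this belongs to one step, and that step has one saddle point.

No structure was relaxed in a solvent: each number there rests on single points at the gas-phase geometries and is set against the gas phase; energies are electronic, at B3LYP-D3(BJ)/def2-SVP, the barrier counted from the complex of the two partners; 0.5 kcal/mol or less counts as about the same. The calculation gives this step a barrier of 23.6 kcal/mol in the gas phase. In acetonitrile the conductor-like model lowers the barrier by 3.4 kcal/mol and SMD lowers it by 2.9 kcal/mol. In toluene the conductor-like model lowers the barrier by 1.9 kcal/mol and SMD lowers it by 1.4 kcal/mol. Of the two solvents in the conductor-like model, acetonitrile gives the lower barrier, by 1.5 kcal/mol. Charges are IAO charges. The named atoms are C2 and C9 of the alkene and C10, O1, O7, O6 and H6 of the peroxy acid group: C9-O6, C2-O6 and H6-O1 form, O6-H6 and O6-O7 break, O7-C10 rises to a double bond, and C9-C2 and C10-O1 drop to a single bond. At the transition state the named atoms bear 0.20 e more charge, signs aside, than at the reactant end of the path. In every 100 steps computed alike whose named atoms bear over 0.10 e more charge, signs aside, at the transition state, acetonitrile in the conductor-like model lowers the barrier in 62, raises it in 17 and leaves it about the same in 21: this step belongs to the 62 with the lower barrier; in SMD acetonitrile lowers this step's barrier.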